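Notes for later, worked from the drawings. In `O=C[C:8]#[N+:6][S-:5]` a formyl group sits on C8, and C8 is joined by a triple bond to N6. N6 bears the formal plus charge and S5, at the end of the chain, bears the formal minus charge, so C8, N6 and S5 make a three-atom unit with two ends. In `C=CC(=O)[CH:2]=[CH2:3]` the ketone carbonyl sits on C2, and C3 is the methylene end of that same vinyl group. The other side of the carbonyl holds a second vinyl group, which carries no label.

Now the two partners side by side with what they give: `O=C[C:8]#[N+:6][S-:5].C=CC(=O)[CH:2]=[CH2:3]>>C=CC(=O)[C@@H:2]1[S:5][N:6]=[C:8](C=O)[CH2:3]1`.

Read the right side atom by atom. S5 now has a bond to C2, the carbon that bears the ketone carbonyl. C3, the methylene end, now has a bond to C8, the carbon that bears the formyl group. So the two ends of the chain pair up with the two ends of the vinyl group, and a ring closes through C2, S5, N6, C8 and C3: five atoms. Two bonds form in this step, C8-C3 and S5-C2. S5 and N6 stay bonded to each other, and the formal charges on them are gone on the right side. C2 keeps its hydrogen and now carries S5, C3 and the ketone carbon: a stereocentre as drawn. The formyl group stays on C8, and the ketone carbonyl stays on C2 with its vinyl group untouched.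

How high is the saddle point between the complex of the partners and this ring?

Each number in a solvent rests on single points at the gas-phase geometries, in electronic energy at B3LYP-D3(BJ)/def2-SVP, and is set against the gas phase; the barrier is counted from the complex of the two partners; up to 0.5 kcal/mol counts as about the same.

For the ring closure the calculation gives a barrier of 5.5 kcal/mol in the gas phase.

Acetonitrile lowers the barrier by 1.4 kcal/mol in the conductor-like model and lowers it by 1.0 kcal/mol in SMD.

Toluene lowers the barrier by 0.7 kcal/mol in the conductor-like model and lowers it by 0.1 kcal/mol in SMD: the second counts as about the same as in the gas phase.

Acetonitrile leaves the barrier 0.7 kcal/mol below where toluene leaves it, both in the conductor-like model.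

The second vinyl group stands outside the ring as drawn.

Charges are IAO charges.

The labelled atoms are C2 and C3 of the vinyl group and S5, N6 and C8 of the chain, and at them C8-C3 and S5-C2 form, C8-N6 goes from a triple to a double bond and C3-C2 drops to a single bond.

Signs aside, the labelled atoms bear 0.14 e more charge at the transition state than at the reactant end of the path.

Take 100 steps computed alike whose labelled atoms bear over 0.10 e more charge, signs aside, at the transition state: acetonitrile in the conductor-like model lowers the barrier in 62 of them, leaves it about the same in 21 and raises it in 17; this step is among the 62 with the lower barrier; in SMD acetonitrile lowers this step's barrier.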